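`[CH2:2]=[NH+:6][CH2-:8].C/[CH:1]=[CH:9]\C1CCCC1`

You asked: if the group on C9 is a cyclopentyl group in one reaction and a tert-butoxy group in the other, what happens to the barrier and to the transition state?

Let us begin with the drawings. The cyclopentyl member is `[CH2:2]=[NH+:6][CH2-:8].C/[CH:1]=[CH:9]\C1CCCC1>>C[C@@H:1]1[CH2:2][NH:6][CH2:8][C@@H:9]1C1CCCC1`, and the tert-butoxy member is `[CH2:2]=[NH+:6][CH2-:8].CC(C)(C)O/[CH:9]=[CH:1]\C>>CC(C)(C)O[C@H:9]1[CH2:8][NH:6][CH2:2][C@H:1]1C`. In both, the dipole `[CH2:2]=[NH+:6][CH2-:8]` has a central nitrogen, N6, and two carbon ends, C2 and C8, both unsubstituted. The alkene has its double bond between C1 and C9. C1 bears a methyl group in both members. C9 bears the group that varies. That places the change on an atom that gains a bond: one member has a ring carbon of the cyclopentyl group joined to C9, and the other has the oxygen of the tert-butoxy group there. C2-C1 and C8-C9 form, and C1-C9 and C2-N6 each drop to a single bond. The transition state of each member is exo, with the reacting atoms in a ring of five.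

What should one expect from the structures alone? The forecaster reasoned that this dipole would act mainly as a nucleophile and would seek an alkene that accepts electrons. A cyclopentyl group was thought to be a weak donor that would leave the alkene close to a plain dialkylated one. The forecaster expected the oxygen of the tert-butoxy group to donate strongly into the alkene. It reasoned that so electron-rich a partner would have to distort more before the interaction paid off. The forecaster expected the cyclopentyl member to have the lower barrier. It reasoned that the gap would be modest because the dipole should be reactive enough to keep both barriers low.

Here the level is ωB97M-V/def2-TZVP//B3LYP-D3(BJ)/def2-SVP in the gas phase, energies are told in electronic energy and a barrier is measured from the separated molecules, save where something else is named. On the order of the pair, the blind forecast that the cyclopentyl member would have the lower barrier holds: the barrier in electronic energy above the separated molecules at ωB97M-V/def2-TZVP//B3LYP-D3(BJ)/def2-SVP in the gas phase for the tert-butoxy member, 3.9 kcal/mol, is higher than that for the cyclopentyl member, 2.0 kcal/mol. The blind forecast of 1.5 kcal/mol for the gap by which the cyclopentyl member would lie below the other, both barriers taken in electronic energy above the separated molecules at ωB97M-V/def2-TZVP//B3LYP-D3(BJ)/def2-SVP in the gas phase, came out 0.4 kcal/mol too small, which counts as a hit. Going from one member to the other, the barrier in electronic energy above the separated molecules at ωB97M-V/def2-TZVP//B3LYP-D3(BJ)/def2-SVP in the gas phase of the cyclopentyl member lies 1.9 kcal/mol below that of the tert-butoxy member. Beside that stands one further comparison: the barrier in electronic energy above the separated molecules at B3LYP-D3(BJ)/def2-SVP in the gas phase for the tert-butoxy member, 1.4 kcal/mol, is higher than that for the cyclopentyl member, -0.2 kcal/mol.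

Now look at each transition state, one bond at a time. Before any talk of how far a bond has come, note that the bond orders are of Wiberg's kind, in the IAO basis, at B3LYP-D3(BJ)/def2-SVP. The group stands on C9, and the new bond at that atom is C8-C9. The two members are about the same in the C8-C9 distance, the mean share of their change in bond order that the two forming bonds have made and the synchronicity, all at the transition state. The other new bond closes at C1, next to the atom with the group. There, C2-C1 at the transition state of the cyclopentyl member, 2.48 Å, is longer than that bond at the transition state of the tert-butoxy member, 2.38 Å. Within the tert-butoxy member, C2-C1 at the transition state of the tert-butoxy member, 2.38 Å, is shorter than C8-C9, 2.48 Å, and at the transition state of the tert-butoxy member, C2-C1 and C8-C9 are about equally far along. In the cyclopentyl member, C2-C1 at the transition state of the cyclopentyl member, 2.48 Å, and C8-C9, 2.49 Å, are about the same, and C2-C1 and C8-C9 are about equally far along at the transition state of the cyclopentyl member. Along the path as a whole, the transition state is early in both members. The step ends in the ring of the product, and the reaction energy in electronic energy between the separate, relaxed molecules of the two sides at ωB97M-V/def2-TZVP//B3LYP-D3(BJ)/def2-SVP in the gas phase for the cyclopentyl member, -72.2 kcal/mol, is lower than that for the tert-butoxy member, -69.9 kcal/mol.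

Does the C2-C1 distance at the transition state go along with the barrier here?

In this pair the lower barrier in electronic energy above the separated molecules at ωB97M-V/def2-TZVP//B3LYP-D3(BJ)/def2-SVP in the gas phase goes with the longer C2-C1 distance at the transition state.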